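What is the barrier of the step `C[CH:5]([CH3:7])[S@+:1](C)[CH-:8]c1ccccc1Cl>>C[CH:5]=[CH2:7].C[S:1][CH2:8]c1ccccc1Cl`, and how many numbers can answer to that name?

H7-C8 has to form, while H7-C7 and C5-S1 break. C7 gives up H7 to C8, the carbon with the formal negative charge, which is bonded to S1, the atom with the formal positive charge. C7-C5 rises to a double bond, giving the alkene `C=CC`. S1 keeps C8 and its methyl group and leaves as the sulfide `CSCc1ccccc1Cl`. As drawn, from left to right, this step is an alpha',beta elimination of a free sulfonium ylide over five centres, the ylide carbon taking the beta hydrogen, giving an alkene and a sulfide.

How high does this saddle point stand above the reactant? How far does that height move with the kind of energy, with the level of theory and with the medium?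

What follows is electronic energy at ωB97M-V/def2-TZVP on geometries from B3LYP-D3(BJ)/def2-SVP in the gas phase, with each barrier counted from the reactant at its lowest located minimum, wherever nothing else is named. The step has a barrier that comes to 22.7 kcal/mol above the reactant at its lowest located minimum, in electronic energy at ωB97M-V/def2-TZVP//B3LYP-D3(BJ)/def2-SVP in the gas phase.

Going through the kinds of energy one at a time, the first stop is a barrier that comes to 20.0 kcal/mol above the reactant at its lowest located minimum, in electronic energy with zero-point energy at ωB97M-V/def2-TZVP//B3LYP-D3(BJ)/def2-SVP in the gas phase. The second stop is a barrier that comes to 19.8 kcal/mol above the reactant at its lowest located minimum, in enthalpy at ωB97M-V/def2-TZVP//B3LYP-D3(BJ)/def2-SVP in the gas phase. The third is a barrier that comes to 20.6 kcal/mol above the reactant at its lowest located minimum, in free energy (harmonic, 1 atm) at ωB97M-V/def2-TZVP//B3LYP-D3(BJ)/def2-SVP in the gas phase. The other standard state brings a barrier that comes to 20.6 kcal/mol above the reactant at its lowest located minimum, in free energy (harmonic, 1 M) at ωB97M-V/def2-TZVP//B3LYP-D3(BJ)/def2-SVP in the gas phase.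

The treatment of low modes after Grimme gives each vibration an entropy between that of a harmonic oscillator and that of a free rotor, the softer the vibration the closer to the rotor, while zero-point energy and enthalpy stay harmonic. With this treatment the step has a barrier that comes to 20.2 kcal/mol above the reactant at its lowest located minimum, in free energy (low modes after Grimme, 1 atm) at ωB97M-V/def2-TZVP//B3LYP-D3(BJ)/def2-SVP in the gas phase. The other standard state brings a barrier that comes to 20.2 kcal/mol above the reactant at its lowest located minimum, in free energy (low modes after Grimme, 1 M) at ωB97M-V/def2-TZVP//B3LYP-D3(BJ)/def2-SVP in the gas phase.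

Now the level of theory: level after level on the same structures (the saddle point and the minima on both sides, from B3LYP-D3(BJ)/def2-SVP), the barrier in electronic energy above the reactant at its lowest located minimum in the gas phase reads 12.1 kcal/mol at B3LYP-D3(BJ)/def2-SVP, 18.3 kcal/mol at M06-2X/6-311+G(d,p), 21.7 kcal/mol at M06-2X/def2-TZVP, 21.9 kcal/mol at ωB97X-D/def2-TZVP and 22.7 kcal/mol at ωB97M-V/def2-TZVP. Each of these can also be set against the level of the geometry. For the first step away from it, from B3LYP-D3(BJ)/def2-SVP to M06-2X/6-311+G(d,p)//B3LYP-D3(BJ)/def2-SVP the barrier, counted from the reactant at its lowest located minimum, rises by 6.2 kcal/mol; both barriers are in electronic energy in the gas phase. For the next, from B3LYP-D3(BJ)/def2-SVP to M06-2X/def2-TZVP//B3LYP-D3(BJ)/def2-SVP the barrier, counted from the reactant at its lowest located minimum, rises by 9.6 kcal/mol; both barriers are in electronic energy in the gas phase. For the third, from B3LYP-D3(BJ)/def2-SVP to ωB97X-D/def2-TZVP//B3LYP-D3(BJ)/def2-SVP the barrier, counted from the reactant at its lowest located minimum, rises by 9.8 kcal/mol; both barriers are in electronic energy in the gas phase.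

Last comes the medium, where the barrier, counted from the reactant at its lowest located minimum, rises by 3.3 kcal/mol on the way from the gas phase into a conductor-like polarizable continuum model of acetonitrile, at B3LYP-D3(BJ)/def2-SVP, in electronic energy, and the barrier, counted from the reactant at its lowest located minimum, rises by 3.4 kcal/mol on the way from the gas phase into the SMD (solvation model based on density) continuum model of acetonitrile, at B3LYP-D3(BJ)/def2-SVP, in electronic energy. In the other solvent of the calculation, the barrier, counted from the reactant at its lowest located minimum, rises by 1.7 kcal/mol on the way from the gas phase into a conductor-like polarizable continuum model of toluene, at B3LYP-D3(BJ)/def2-SVP, in electronic energy, and the barrier, counted from the reactant at its lowest located minimum, rises by 1.3 kcal/mol on the way from the gas phase into the SMD (solvation model based on density) continuum model of toluene, at B3LYP-D3(BJ)/def2-SVP, in electronic energy.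

The step leads to a reaction energy that comes to -25.7 kcal/mol between the minima at the two ends of the path, in electronic energy at B3LYP-D3(BJ)/def2-SVP in the gas phase. It also shows a reaction energy that comes to -23.4 kcal/mol between the minima at the two ends of the path, in electronic energy at ωB97M-V/def2-TZVP//B3LYP-D3(BJ)/def2-SVP in the gas phase.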